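Look at this drawing for a moment, with no computer at hand: `c1(/[N:11]=[CH:2]/c2c(C)c3c(cc(OC)c(C#N)c3o2)OC)ccc(cc1)F.O1CC[C:7]([N:5]2CCC[C@H]2[C:10]([OH:6])=O)=[CH:3]C1>>C1C/[N+:5]([C@H]([C:10]([O-:6])=O)C1)=[C:7]1/[C@@H:3]([C@H:2](c2c(c3c(cc(OC)c(c3o2)C#N)OC)C)[NH:11]c2ccc(cc2)F)COCC1`. What happens here is an addition of a proline enamine to an imine.

What was the forecaster's first thought? The forecaster pictured the acid of the proline unit delivering H6 to N11 during the attack of C3 on C2. How high should that barrier be? The forecaster reasoned that the acid would sit near N11 in the reactants, with part of the activation built in. The forecaster argued that the enamine would be a good donor, tempered a little by induction from the ring oxygen. The benzofuran on C2 should make that carbon a weaker electrophile, and the fluoroaryl group should leave N11 only modestly basic. The forecaster reasoned that separated charge could be paid for only through close ion pairing inside the cycle. The forecaster expected the proton transfer to offset the cost of the new carbon-carbon bond. Then the forecaster concluded that one figure could be named for the barrier.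

And the proton, where should you put it? The forecaster reasoned that N11 would become far more basic as C2 pyramidalised and negative charge gathered on that nitrogen. The forecaster thought that the proton should move in step with the carbon-carbon bond formation. The forecaster argued that an uncompensated nitrogen would be very unfavourable. The forecaster concluded that H6 would stand closer to N11 than to O6, and it committed to a length for each of those two bonds.

Now read the drawing with me. In the reactants, C2 is double-bonded to N11, C3 is double-bonded to C7, C7 is bonded to N5, and O6 carries H6. In the product, C2-C3 forms, N11-H6 forms and H6-O6 breaks. C7-C3 becomes single there, N5-C7 becomes double, and C2-N11 becomes single. The formal charges of the product stand on N5 and O6.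

Time for the calculation. The source of both energies and geometries is the neural network potential OrbMol v2. Barriers start from the two partners' complex, in gas-phase electronic energy, if nothing else is said.

How high is the step? You are looking at an 18.3 kcal/mol barrier. The blind forecast of 13.0 kcal/mol for the barrier proved 5.3 kcal/mol too low. Next comes a reaction energy of -1.0 kcal/mol, between the two end minima. The path was traced from a single starting conformer.

Now the bonds. Bond orders are Wiberg's, from GFN2-xTB. The three drawn changes show a C2-C3 bond order of 0.32 at the saddle point, an N11-H6 bond order of 0.82 and an H6-O6 bond order of 0.07. The proton transfer thus runs ahead of the carbon-carbon bond formation, though the forecaster had guessed that they would move in step. Around the enamine you find a C7-C3 bond order of 1.39 and an N5-C7 bond order of 1.36. The imine and the carboxyl group show a C2-N11 bond order of 1.33 and an O6-C10 bond order of 1.45.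

What do the distances say? The new carbon-carbon bond shows C2-C3 measuring 2.23 Å in the transition structure and C2-C3 measuring 1.58 Å at the path's end. The nitrogen side of the proton shows N11-H6 at 1.02 Å at the product end and N11-H6 measuring 1.04 Å at the transition state. The forecast of 1.17 Å for N11-H6 lay 0.13 Å too long. And the oxygen side? You have an H6-O6 distance of 0.98 Å at the reactant end and H6-O6 measuring 1.73 Å in the transition state. The guess of 1.36 Å for H6-O6 turned out 0.37 Å too short. The potential mimics ωB97M-V with def2-TZVPD. To agree with DFT on steps of this kind, the energy of the saddle point was lowered by three tenths of a kcal/mol.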